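`N#C[C:3]1(C#N)[CH2:7][N:4]1c1ccc(C(F)(F)F)cc1>>N#C[C-:3](C#N)[N+:4](c1ccc(C(F)(F)F)cc1)=[CH2:7]`

`N#C[C:3]1(C#N)[CH2:7][N:4]1c1c(F)c(F)c(F)c(F)c1F>>N#C[C-:3](C#N)[N+:4](c1c(F)c(F)c(F)c(F)c1F)=[CH2:7]`

As drawn, from left to right, either reaction is a ring opening of an aziridine to an azomethine ylide.

The single change between the 4-(trifluoromethyl)phenyl member and the pentafluorophenyl member is the group on N4. In the 4-(trifluoromethyl)phenyl member that group is a benzene ring with one trifluoromethyl group para to the ring carbon bonded to N4; in the pentafluorophenyl member it is a benzene ring in which each of the five other ring carbons carries a fluorine atom. Each reactant contains a three-membered ring of one nitrogen and two carbons. The rest of the drawing is common to both members: C3 carries two cyano groups, C7 is a methylene carbon, and N4 is bonded to C3, to C7 and to the aryl ring. In both reactions one bond breaks, C3-C7, the ring bond between the two carbons, and no new bond forms between separate atoms. N4-C7 rises to a double bond in the drawn product. The changed group sits on N4, an atom bonded to both ends of the breaking bond and itself one end of the bond that rises to a double bond; its fluorine atoms and the trifluoromethyl group lie further off. Each product is an azomethine ylide with the ring opened: N4 carries a formal positive charge, C3 carries a formal negative charge and both its cyano groups, and C7 stands at the end of the chain as a methylene terminus.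

Gaps of 1.0 kcal/mol or less are left uncalled; every barrier below is an electronic energy in the gas phase; the zero of both barriers is the reactant at its lowest located minimum; no structure is optimised anew for either level: the geometries are those of B3LYP-D3(BJ)/def2-SVP.

At B3LYP-D3(BJ)/def2-SVP the barrier is 25.0 kcal/mol for the 4-(trifluoromethyl)phenyl member and 29.2 kcal/mol for the pentafluorophenyl member: the two lie 4.2 kcal/mol apart, and the 4-(trifluoromethyl)phenyl member has the lower barrier.

The barriers at ωB97M-V/def2-TZVP are 33.2 kcal/mol for the 4-(trifluoromethyl)phenyl member and 38.5 kcal/mol for the pentafluorophenyl member: the two lie 5.3 kcal/mol apart, and the 4-(trifluoromethyl)phenyl member has the lower barrier.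

The change from B3LYP-D3(BJ)/def2-SVP to ωB97M-V/def2-TZVP moves the 4-(trifluoromethyl)phenyl member's barrier by +8.2 kcal/mol and the pentafluorophenyl member's by +9.3 kcal/mol: the gap (the pentafluorophenyl member's barrier less the 4-(trifluoromethyl)phenyl member's) goes from +4.2 kcal/mol to +5.3 kcal/mol and so moves by 1.1 kcal/mol.

Over 90 counted pairs, made of 50 reactions of this class, a gap moves by 0.2 kcal/mol in the median where a barrier moves by 8.2 kcal/mol (sizes alone), and by 0.3 kcal/mol or less in eight pairs of ten; 16 of the pairs have a gap that is called at B3LYP-D3(BJ)/def2-SVP: at ωB97M-V/def2-TZVP the order is kept in 16 of these, turned round in none and too close to call in none; this pair is among those counted.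

With a further pair of the class in view, take the gap at B3LYP-D3(BJ)/def2-SVP as the estimate of the gap at ωB97M-V/def2-TZVP, usually to within 0.3 kcal/mol; the barriers themselves move at least twice as far: 8.2 kcal/mol in the median against 0.2 kcal/mol; these numbers leave aside how near either level comes to the truth.

For this pair the gap's move is 1.1 kcal/mol: beyond the 0.3 kcal/mol of eight in ten; the 4-(trifluoromethyl)phenyl member has the lower barrier at B3LYP-D3(BJ)/def2-SVP and at ωB97M-V/def2-TZVP alike: the order holds.

How often such an estimate holds was counted on some computed cases of the class; for further cases it may hold less often.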